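`[C@H]1(CNC[C@@H](C1)C(=O)O)CN/[N:8]=[CH:13]/[c:9]1[c:12]([cH:10]c[s:1]1)-[c:3]1[c:6](cc(F)c[cH:11]1)[F:2]`

A: A thiophene ring and a benzene ring are joined by a single bond, C12-C3. The benzene ring carries fluorine F2 on C6 and a second fluorine across the ring from C3. The thiophene ring has sulfur S1 bonded to C9, and C9 carries C13, which bears H13 and leads through N8 and a short chain to a piperidine ring with a carboxylic acid.

`[C@H]1(CNC[C@@H](C1)C(=O)O)CN/[N:8]=[CH:13]/[c:9]1[c:12]([cH:10]c[s:1]1)-[c:3]1[c:6](cc(F)c[cH:11]1)[F:2]`

B: The moving part is the bond C12-C3, and every bond stays in place from start to end, which are drawn alike. The energies and coordinates were obtained with a neural network potential named OrbMol v2.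

A: What sits beside that bond?

B: Of the four atoms beside the axis, C9 bears an alkene or imine carbon, C10 bears a hydrogen, C6 bears a fluorine and C11 bears a hydrogen. On those carbons, H10 belongs to C10 and H11 to C11.

A: And what does the motion do?

B: What happens here is a biaryl-type turn through the plane. Going through the plane brings C9 past C11 and C10 past C6.

A: Before the numbers, what did the forecast say?

B: The forecaster, shown only the drawing and the motion, took the barrier to depend on the crowding at each edge of the flat form, the conjugation gained there and the geometry of the thiophene ring. It judged C13 with H13 pressing on H11 the harder contact, and F2 meeting H10 only mildly repulsive, perhaps slightly attractive. It reasoned that this route kept the imine away from the fluorine, and that the thiophene ring splayed its outer bonds and moved both edges apart, placing the barrier well below that of a doubly ortho-substituted biphenyl. It also counted on relief from the imine twisting out of the thiophene plane, from C13 and F2 bending away in plane, from H13 turning aside, and from regained conjugation. It therefore settled on a modest barrier. For the start it pictured the rings clearly twisted by the imine and the fluorine, yet short of perpendicular, since conjugation still mattered.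

A: What did the calculation give?

B: Energies are gas-phase electronic energy, measured from the first minimum, except where stated. The turn meets a 9.0 kcal/mol barrier in electronic energy and a barrier of 8.9 kcal/mol in free energy at 298 K, low modes treated after Grimme. The path was traced from one starting conformer. On the barrier in electronic energy the forecaster gave 4.8 kcal/mol, which is 4.2 kcal/mol too low.

A: Where does the path end?

B: The step ends 1.1 kcal/mol above its start in electronic energy. In free energy at 298 K, end minus start is 0.1 kcal/mol. That leaves 7.9 kcal/mol in electronic energy for the reverse step.

A: What does the geometry along the path look like?

B: The angle between the two ring planes reads 9° in the transition structure, against about 50° before the turn and about 55° after the turn. For the twist at the start the guess, 50°, equals what was computed. The torsion C9-C12-C3-C6 measures -169° at the saddle point. C12-C3 is 1.49 Å at the saddle point, against 1.48 Å before the turn and 1.48 Å after the turn. The angle C10-C12-C3 goes from 125° through 124° at the saddle to 124°.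

A: And the contacts at the two edges?

B: On the edge where C9 faces C11, the closest contact at the transition state is H13···H11 at 1.96 Å. On the edge where C10 faces C6, the closest contact at the transition state is H10···F2 at 2.11 Å. C13-C9 turns as well on the way.

A: What stands behind these energies?

B: The potential was fitted to ωB97M-V with def2-TZVPD.

A: And the opposite passage?

B: The passage with C9 facing C6 was not computed.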